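In `C[CH:5](O)[CH2:4][NH:8]/[CH:1]=[CH:6]\N>>C[C@H:5](O)[C@H:6](N)/[CH:1]=[NH+:8]\[CH2-:4]` you make C5-C6 and break C5-C4. A class here gathers steps in which the same bonds change; in this step a carbon-carbon bond forms, a carbon-carbon bond breaks, a carbon-nitrogen single bond becomes a double bond and a carbon-carbon double bond becomes a single bond; its fellow members are steps that start from one molecule, from a public data set, recomputed here. Membership goes by the changing bonds and by which of them share an atom, not by what else the molecule bears; the largest member has 9 non-hydrogen atoms.

What do you start from? The reactant is an open chain with no ring. C5 bears a methyl group, a hydroxyl group and one hydrogen, and it is bonded to C4, a methylene carbon. C4 is bonded to N8, a secondary amine nitrogen with one hydrogen, and N8 is bonded to C1. C1 and C6 share the double bond, each carries one hydrogen, and C6 also bears a primary amino group. What becomes of that double bond? C1-C6 drops to a single bond, and N8-C1 rises to a double bond. At the saddle point, the reacting atoms C5, C4, N8, C1 and C6 form a ring of five atoms.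

What is new in the product? C6 now bears C5 beside its amino group, C1 and one hydrogen. C5 and C6 are both stereocentres as drawn. N8 carries one hydrogen and a formal positive charge, and C4, a methylene end bonded to N8 alone, carries a formal negative charge.

Measured from the minimum at the reactant end of the path, the two barriers share one level, B3LYP-D3(BJ)/def2-SVP in the gas phase, which also gave geometries and harmonic frequencies; in this class one molecule passes through the saddle point. The energy that vibrations keep at absolute zero, the zero-point energy, differs between starting point and saddle point: that difference is added to the electronic barrier. A correction of -2.2 kcal/mol leads from this step's barrier of 74.6 kcal/mol in electronic energy to 72.4 kcal/mol with zero-point energy. Over 36 counted steps of the class: a median correction of -2.8 kcal/mol, -3.6 kcal/mol to -1.4 kcal/mol for four in five; this step's correction lies inside that range. An estimate for a further step of the class: its electronic barrier with 2.8 kcal/mol taken off, give or take 1.4 kcal/mol; at least four counted steps in five bear that out. 74.6 kcal/mol less 2.8 kcal/mol leaves 71.8 kcal/mol; computed: 72.4 kcal/mol; the gap, 0.6 kcal/mol, lies inside the margin. On the same geometries the more reliable ωB97M-V/def2-TZVP gives this step an electronic barrier of 84.2 kcal/mol.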